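`C/[C:9](C1OCCO1)=[S+:4]\[O-:3].FC(F)(F)[C:7]#[CH:2]>>C[C@@:9]1(C2OCCO2)[S:4][O:3][CH:2]=[C:7]1C(F)(F)F`

`C/[C:9](c1ccc(C#N)cc1)=[S+:4]\[O-:3].FC(F)(F)[C:7]#[CH:2]>>C[C@:9]1(c2ccc(C#N)cc2)[S:4][O:3][CH:2]=[C:7]1C(F)(F)F`

The two reactions shown share their class: either one, taken from left to right as drawn, is a 1,3-dipolar cycloaddition of a sulfine (a thiocarbonyl oxide) to an alkyne.

One change between the two drawings: the group on C9 is a 1,3-dioxolan-2-yl ring in the 1,3-dioxolan-2-yl member and a 4-cyanophenyl ring in the 4-cyanophenyl member. Left-hand side, both members: a sulfine plus an alkyne. The sulfine has a C9-S4 double bond, with S4 formally positive and O3, bonded to S4, formally negative; C9 also carries a methyl group. The alkyne is one and the same molecule in both members: a C7-C2 triple bond, a trifluoromethyl group on C7, a hydrogen on C2. Right-hand side, both members: a single neutral molecule with a five-membered ring running C9, S4, O3, C2, C7 and back to C9, and no formal charges. Two new bonds: C9-C7 forms and O3-C2 forms. As drawn, no bond between labelled atoms is gone outright; C9-S4 drops to a single bond, and C7-C2 drops to a double bond. The changed group sits directly on C9, an atom whose bonds change, on both sides: on the left C9 is the carbon of the C9-S4 double bond, on the right a ring carbon bonded to S4 and C7. In the 1,3-dioxolan-2-yl member, the carbon between the two ring oxygens is bonded to C9; in the 4-cyanophenyl member, a benzene ring carbon is, with the cyano group on the ring carbon opposite.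

A reaction energy is, for both members, the difference between the separate, relaxed molecules of the two sides, left-hand side subtracted from right-hand side; the structures of reactants and products were optimised once, in the gas phase, and both media use them; a difference of 1.0 kcal/mol or less is too close to call; above that, the lower reaction energy is the more negative or less positive one; the level B3LYP-D3(BJ)/def2-SVP and electronic energy are common to the four reaction energies.

The 1,3-dioxolan-2-yl member has a reaction energy of -73.1 kcal/mol in the gas phase, the 4-cyanophenyl member one of -65.1 kcal/mol; the 1,3-dioxolan-2-yl member's reaction energy is the lower of the two, by 8.0 kcal/mol.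

For the reaction energy in a conductor-like polarizable continuum model of acetonitrile the calculation returns -68.4 kcal/mol for the 1,3-dioxolan-2-yl member and -61.4 kcal/mol for the 4-cyanophenyl member; the 1,3-dioxolan-2-yl member's reaction energy is the lower of the two, by 7.0 kcal/mol.

On paper, the 4-cyanophenyl member's reaction forwards and the 1,3-dioxolan-2-yl member's backwards add up to an exchange, whose energy is the 4-cyanophenyl member's reaction energy less the 1,3-dioxolan-2-yl member's.

Between the gas phase and the conductor-like model of acetonitrile the shifts in reaction energy are +4.7 kcal/mol for the 1,3-dioxolan-2-yl member, +3.7 kcal/mol for the 4-cyanophenyl member; the difference between the two changes by 1.0 kcal/mol, from +8.0 kcal/mol to +7.0 kcal/mol.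

For this class the count runs over 566 pairs, which draw on 461 reactions: signs aside, the median is 4.7 kcal/mol for a reaction energy's shift and 0.5 kcal/mol for a difference's change, and 1.0 kcal/mol bounds the change in eight pairs out of ten; a lower member can be named in the gas phase in 435 pairs: in the conductor-like model of acetonitrile the same member is lower in 411, the other in 1, and the call is too close in 23; this pair was itself counted.

In the case of one more pair from this class, the difference in the gas phase serves as the estimate in the conductor-like model of acetonitrile, to within 1.0 kcal/mol eight times out of ten; of the 435 ranked pairs the ranking survives in 411; single reaction energies are shifted at least twice as much, 4.7 kcal/mol against 0.5 kcal/mol in the median; whether the continuum model is right in itself, these counts do not say.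

This pair: a change of 1.0 kcal/mol in the difference, within the 1.0 kcal/mol that covers eight pairs in ten; in the gas phase as in the conductor-like model of acetonitrile, the lower reaction energy belongs to the 1,3-dioxolan-2-yl member.

How often such an estimate holds was counted on some computed cases of the class; for further cases it may hold less often.

A basis as small as def2-SVP describes oxidised sulfur poorly. The gas-phase reaction energies are better taken from ωB97M-V/def2-TZVP, which on the same geometries gives -60.2 kcal/mol for the 1,3-dioxolan-2-yl member and -54.8 kcal/mol for the 4-cyanophenyl member.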